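A: The drawing is `C#[C:7][CH2:9][NH:6][C:2](=O)OO>>[NH:6]=[CH2:9].C#[C:7][C:2](=O)OO`. The forecaster thought of a concerted four-centre rearrangement on seeing it.

B: Which bonds are in play?

A: C2-C7 forms, while C9-C7 and N6-C2 break, and C9-N6 rises to a double bond. C2, N6, C9 and C7 make up the ring of four atoms at the transition state.

B: What height did the forecaster draw from that?

A: The forecaster reasoned that two strong sigma bonds would have to go for only one new carbon-carbon bond and one pi bond. It argued that orbital alignment in a four-membered ring would be poor. It also expected the reactant to lose its amide stabilisation, and it thought C7 would be a reluctant acceptor. The forecaster concluded that the barrier would lie above those of ordinary concerted rearrangements.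

B: And the look of the saddle point?

A: The forecaster judged the two products to be weakly stabilised. It reasoned that the reaction should be endothermic, and that this would push the transition state toward the product side. The forecaster concluded that C2-C7 should be substantially formed by then, with N6-C2 stretched well beyond its normal length. It judged the transition state to be late.

B: Now the calculation. How high is the climb?

A: Unless something else is named, an energy here is an electronic energy at ωB97M-V/def2-TZVP on geometries from B3LYP-D3(BJ)/def2-SVP in the gas phase, and a barrier is counted from the minimum at the reactant end of the path. On that footing, keeping the structures of the saddle point and of the minima on both sides as B3LYP-D3(BJ)/def2-SVP gave them, the barrier in electronic energy above the minimum at the reactant end of the path in the gas phase is 96.8 kcal/mol at B3LYP-D3(BJ)/def2-SVP, 98.6 kcal/mol at M06-2X/def2-TZVP and 97.7 kcal/mol at ωB97M-V/def2-TZVP. The blind forecast of 62.0 kcal/mol for the barrier in electronic energy above the minimum at the reactant end of the path at ωB97M-V/def2-TZVP//B3LYP-D3(BJ)/def2-SVP in the gas phase lies 35.7 kcal/mol under the calculated value.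

B: And the two ends of the path?

A: Between them lies a reaction energy of 32.6 kcal/mol in electronic energy between the minima at the two ends of the path at ωB97M-V/def2-TZVP//B3LYP-D3(BJ)/def2-SVP in the gas phase.

B: On to the geometry. Take the bond that forms.

A: The optimised geometry has C2-C7 measuring 1.78 Å at the transition state, and the path arrives at C2-C7 measuring 1.44 Å at the product end of the path. The blind forecast of 2.02 Å for C2-C7 at the transition state is 0.24 Å longer than the calculated value.

B: And N6-C2?

A: It starts with N6-C2 measuring 1.36 Å at the reactant end of the path, and the optimised geometry has N6-C2 measuring 1.54 Å at the transition state. The forecast of 1.76 Å for N6-C2 is 0.22 Å longer than the calculated value.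

B: That leaves C9-C7.

A: The path opens with C9-C7 measuring 1.47 Å at the reactant end of the path, and the optimised geometry has C9-C7 measuring 1.94 Å at the transition state. C2-C7 at the transition state, 1.78 Å, is shorter than C9-C7, 1.94 Å.

B: Next, the bonding itself.

A: By bond order is meant the Wiberg bond order in the IAO basis, by charge the IAO charge, at B3LYP-D3(BJ)/def2-SVP. The three bonds that form or break show a C2-C7 bond order of 0.58 at the transition state, a C9-C7 bond order of 0.43 and an N6-C2 bond order of 0.78. Beside them stands a C9-N6 bond order of 1.32.

B: What about the charges on the ring atoms?

A: The calculation has -0.15 e on C9 at the reactant end of the path, then 0.00 e on C9 at the transition state. For the other carbon of the breaking carbon-carbon bond the pair is -0.05 e on C7 at the reactant end of the path, then -0.15 e on C7 at the transition state.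

B: How far has each bond travelled?

A: C2-C7 has covered 56% of the way to its product bond order, and C9-C7 has covered 58% of the way to its product bond order. N6-C2 has covered 35% of the way to its product bond order. On average the three forming and breaking bonds stand at 50% of their change in bond order. The calculation also assigns a synchronicity of 0.85 at the transition state.

B: And the sequence along the path?

A: The path runs in one stage. Along the path C2-C7 changes before N6-C2, and along the path C9-C7 and C2-C7 change together.

B: Where then does the saddle point sit?

A: The blind forecast that the transition state would be late does not hold: the saddle point is central.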